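What barrier, what lengths for the two forming bonds and what kind of transition state belong to the step `CO[c:1]1o[cH:4][cH:7][cH:3]1.C/[N:8]=[CH:5]/C1OCCO1>>CO[C@@:1]12O[C@@H:4]([CH:7]=[CH:3]1)[C@H:5](C1OCCO1)[N:8]2C`?

The forecaster thought that the methoxy group on C1 would shape the whole step. That group should donate into the five-membered ring. The forecaster reasoned that the greatest nucleophilic character would then sit on the remote ring carbon C4. C5 should be the electrophilic end of the carbon-nitrogen double bond, and the methyl group on nitrogen should leave N8 the less electrophilic end. The forecaster expected a strongly uneven transition state, with a short C4-C5 and a very long C1-N8. The forecaster argued that the five-membered ring would be a reluctant partner, since the step should sacrifice the special stability of that ring. It reasoned that a carbon-nitrogen double bond with an alkyl group on nitrogen would be a weak partner in the absence of any acid. The forecaster expected both of these points to push the barrier up. The forecaster judged that the step would release energy only weakly for the same reason, and it concluded that the transition state would be central.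

The step drawn here, read from left to right, is a hetero-Diels-Alder reaction of a diene with a heterodienophile. Partner A is `CO[c:1]1[cH:3][cH:7][cH:4]o1`, which bears C1, C3, C4 and C7, and partner B is `C/[N:8]=[CH:5]/C1OCCO1`, which bears C5 and N8. C1 bears the methoxy group and is bonded to the ring oxygen and to C3. C4 bears a hydrogen and is bonded to the ring oxygen and to C7. C3 and C7 are bonded to each other and bear one hydrogen each. In the other molecule, N8 bears a methyl group, and C5 bears a hydrogen and a five-membered ring with two oxygens. Neither molecule carries a formal charge. Two bonds form, C4-C5 and C1-N8. As drawn, C5-N8 drops to a single bond, C4-C7 and C3-C1 each drop to a single bond, and C7-C3 rises to a double bond. The new six-membered ring of the product runs through C1, C3, C7, C4, C5 and N8, and the ring oxygen bridges C1 and C4. In the product C1 has four neighbours: the methoxy oxygen, the ring oxygen, C3 and N8.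

The first numbers concern the separate molecules and their frontier orbitals. Partner A has the HOMO of partner A at -5.5 eV at B3LYP-D3(BJ)/def2-SVP and the LUMO of partner A at 0.7 eV at B3LYP-D3(BJ)/def2-SVP. Partner B has the HOMO of partner B at -6.9 eV at B3LYP-D3(BJ)/def2-SVP and the LUMO of partner B at -0.4 eV at B3LYP-D3(BJ)/def2-SVP. Set across the two molecules, these levels give one clear comparison: the gap from the HOMO of partner A to the LUMO of partner B at B3LYP-D3(BJ)/def2-SVP, 5.1 eV, is smaller than the gap from the HOMO of partner B to the LUMO of partner A at B3LYP-D3(BJ)/def2-SVP, 7.5 eV.

The next question is the height of the climb. The setting, unless another is named: electronic energy, ωB97M-V/def2-TZVP//B3LYP-D3(BJ)/def2-SVP, the gas phase, with a barrier measured from the separated molecules. Between the two sides of the drawn step stands a -14.1 kcal/mol reaction energy at ωB97M-V/def2-TZVP//B3LYP-D3(BJ)/def2-SVP in the gas phase, in electronic energy, between the separate, relaxed molecules of the two sides. The climb to the saddle point comes out as a barrier of 17.8 kcal/mol at ωB97M-V/def2-TZVP//B3LYP-D3(BJ)/def2-SVP in the gas phase, in electronic energy, above the separated molecules. The blind forecast of 28.0 kcal/mol for the barrier in electronic energy above the separated molecules at ωB97M-V/def2-TZVP//B3LYP-D3(BJ)/def2-SVP in the gas phase turned out 10.2 kcal/mol too high.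

The structure at the top of that climb has a single imaginary frequency of 505i cm-1. Its carbon-carbon contact comes next. The optimised geometry places C4-C5 at 1.98 Å at the transition state. The forecast of 2.05 Å for C4-C5 turned out 0.07 Å too long, which counts as a hit. The finished bond stands at C4-C5 at 1.57 Å at the product end of the path.

Turning to the carbon-nitrogen contact, the same structure has C1-N8 at 2.12 Å at the transition state. The forecast of 2.65 Å for C1-N8 turned out 0.53 Å too long. The path ends with C1-N8 at 1.49 Å at the product end of the path.

How far have the bonds come at the saddle point? By bond order is meant the Wiberg bond order in the IAO basis, by charge the IAO charge, at B3LYP-D3(BJ)/def2-SVP. For the two forming bonds, the bond order of C4-C5 at the transition state, 0.50, is larger than that of C1-N8, 0.33. Around the old ring, the computed structure has a bond order of 1.56 for C7-C3 at the transition state, a bond order of 1.26 for C4-C7 and a bond order of 1.22 for C3-C1. In the other partner the computed value is a bond order of 1.41 for C5-N8.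

Charge passes between the molecules as well: partner A has given up 0.21 e of charge at the transition state, and partner B has taken up 0.21 e of charge at the transition state. The atom C1 carries 0.36 e on C1 at the reactant end of the path and 0.43 e on C1 at the transition state. The atom N8 carries -0.25 e on N8 at the reactant end of the path and -0.35 e on N8 at the transition state.

The motion across the saddle point can be read too: of the stretching of the two forming bonds in the imaginary mode, C4-C5 makes up 69%. Over the whole path, along the path the bonds change in one stage. In terms of progress, C4-C5 has covered 53% of the way to its product bond order at the transition state, and C1-N8 has covered 36% of the way to its product bond order. The two forming bonds have made 44% of their change in bond order on average. The blind forecast that the transition state would be central holds: the saddle point is central.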